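`CC(=O)[CH:7]=[N+:8]=[N-:9].C/[CH:5]=[N:3]/c1ccccc1`

Five atoms, C7, N8, N9, N3 and C5, make up the ring in which the bonds change in the step `CC(=O)[CH:7]=[N+:8]=[N-:9].C/[CH:5]=[N:3]/c1ccccc1>>CC(=O)[C@@H:7]1[N:8]=[N:9][N:3](c2ccccc2)[C@@H:5]1C`. The step drawn here, read from left to right, is a 1,3-dipolar cycloaddition of a diazo compound to an imine. The diazo compound `CC(=O)[CH:7]=[N+:8]=[N-:9]` brings three of these atoms in a row, C7, N8 and N9, and C7 also bears a carbonyl group. The imine `C/[CH:5]=[N:3]/c1ccccc1` brings the other two: C5, which bears a methyl group, and N3, which bears a phenyl ring. The new bond C7-C5 closes one side of the ring, and the new bond N9-N3 closes the other. C7-N8 drops to a single bond, and C5-N3 drops to a single bond. The product `CC(=O)[C@@H:7]1[N:8]=[N:9][N:3](c2ccccc2)[C@@H:5]1C` holds a ring of five atoms. At the transition state the carbonyl group is s-trans: its oxygen stands on the side of its bond to C7 away from the double bond C7-N8.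

How high is the saddle point of this step? In which kind of energy is the height taken, and from which zero is it counted? Several numbers belong to the one saddle point. What follows is electronic energy at ωB97M-V/def2-TZVP on geometries from B3LYP-D3(BJ)/def2-SVP in the gas phase, with each barrier counted from the separated molecules, wherever nothing else is named. On this convention the step has a barrier of 22.0 kcal/mol at ωB97M-V/def2-TZVP//B3LYP-D3(BJ)/def2-SVP in the gas phase, in electronic energy, above the separated molecules.

What does each further term of the energy do to this number? Zero-point energy is the vibrational energy that a molecule keeps even in its lowest vibrational state. With this term the step carries a barrier of 23.3 kcal/mol at ωB97M-V/def2-TZVP//B3LYP-D3(BJ)/def2-SVP in the gas phase, in electronic energy with zero-point energy, above the separated molecules. The next kind of energy is enthalpy, where the step carries a barrier of 22.7 kcal/mol at ωB97M-V/def2-TZVP//B3LYP-D3(BJ)/def2-SVP in the gas phase, in enthalpy, above the separated molecules. For the same comparison on the geometries' own method, at B3LYP-D3(BJ)/def2-SVP in the gas phase, enthalpy in place of electronic energy moves the barrier, counted from the separated molecules, by 0.7 kcal/mol: the two values count as about the same. Free energy comes next, and the step carries a barrier of 36.5 kcal/mol at ωB97M-V/def2-TZVP//B3LYP-D3(BJ)/def2-SVP in the gas phase, in free energy (harmonic, 1 atm), above the separated molecules. The matching comparison runs as follows: at B3LYP-D3(BJ)/def2-SVP in the gas phase, free energy (harmonic, 1 atm) in place of electronic energy raises the barrier, counted from the separated molecules, by 14.5 kcal/mol. The treatment of low modes gives a barrier of 37.5 kcal/mol at ωB97M-V/def2-TZVP//B3LYP-D3(BJ)/def2-SVP in the gas phase, in free energy (low modes after Grimme, 1 atm), above the separated molecules. The standard state is the last term to vary. The harmonic treatment then gives a barrier of 34.6 kcal/mol at ωB97M-V/def2-TZVP//B3LYP-D3(BJ)/def2-SVP in the gas phase, in free energy (harmonic, 1 M), above the separated molecules. The treatment of low modes, on that same standard state, gives a barrier of 35.6 kcal/mol at ωB97M-V/def2-TZVP//B3LYP-D3(BJ)/def2-SVP in the gas phase, in free energy (low modes after Grimme, 1 M), above the separated molecules.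

All of these values start from the separated molecules. The second zero is the complex that the two partners form. From this zero the calculation gives a barrier of 29.7 kcal/mol at ωB97M-V/def2-TZVP//B3LYP-D3(BJ)/def2-SVP in the gas phase, in electronic energy, above the complex of the two partners. The enthalpy comes out as a barrier of 28.9 kcal/mol at ωB97M-V/def2-TZVP//B3LYP-D3(BJ)/def2-SVP in the gas phase, in enthalpy, above the complex of the two partners. Free energy from the same zero comes out as a barrier of 33.7 kcal/mol at ωB97M-V/def2-TZVP//B3LYP-D3(BJ)/def2-SVP in the gas phase, in free energy (harmonic, 1 atm), above the complex of the two partners. With the treatment of low modes, the step has a barrier of 32.1 kcal/mol at ωB97M-V/def2-TZVP//B3LYP-D3(BJ)/def2-SVP in the gas phase, in free energy (low modes after Grimme, 1 atm), above the complex of the two partners.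

How far apart do the two zeros lie? Counted from the complex of the two partners the barrier in electronic energy at B3LYP-D3(BJ)/def2-SVP in the gas phase is 10.1 kcal/mol higher than counted from the separated molecules. Keep basis-set superposition in mind: with a double-zeta basis, partners that sit close use each other's basis functions, so the complex and the saddle point both come out a few kcal/mol too low relative to the separated molecules.

Where does the step lead? The step has a reaction energy of -8.6 kcal/mol at B3LYP-D3(BJ)/def2-SVP in the gas phase, in electronic energy, between the minima at the two ends of the path. It also has a reaction energy of -13.0 kcal/mol at ωB97M-V/def2-TZVP//B3LYP-D3(BJ)/def2-SVP in the gas phase, in electronic energy, between the minima at the two ends of the path.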